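Reading `c1ccc([C:8]#[N+:6][S-:5])cc1.[CH:3]#[CH:4]>>c1ccc(-[c:8]2[n:6][s:5][cH:4][cH:3]2)cc1`, the bonds to be made are C8-C3 and S5-C4, and the triple bonds C8-N6 and C3-C4 both give up bond order. The step drawn here, read from left to right, is a 1,3-dipolar cycloaddition of a nitrile sulfide to an alkyne.

The nitrile sulfide is `[S-:5][N+:6]#[C:8]c1ccccc1`, and its reacting part is a chain of three atoms running from C8 through N6 to S5. C8 is triple-bonded to N6 and bears a phenyl ring through a single bond. That phenyl ring is a six-membered carbon ring with no further group on it, and none of its bonds stands among those that change. N6 carries a formal positive charge and S5 a formal negative charge, so the molecule is neutral overall. S5 is bonded to N6 alone and bears no other group.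

The alkyne is `[CH:3]#[CH:4]`, ethyne: two carbons, C3 and C4, joined by a triple bond, each bearing one hydrogen and nothing else. The two carbons carry the same substituent, so the drawn product is the same whichever of them bonds to C8. The labels here send C3 to C8 and C4 to S5. Each new bond joins an end of the three-atom chain to an end of the alkyne: carbon to carbon at C8-C3, sulfur to carbon at S5-C4.

The product is `c1ccc(-[c:8]2[cH:3][cH:4][s:5][n:6]2)cc1`, and the formal charges of the nitrile sulfide are gone from it. What is new in it is a five-membered ring of one sulfur, one nitrogen and three carbons. C8 bears the phenyl ring, and C3 and C4 each bear one hydrogen.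

Both barriers count from the separated molecules, at B3LYP-D3(BJ)/def2-SVP in the gas phase, with geometries and harmonic frequencies of that level; in this class two molecules meet at the saddle point. Added here is the change in zero-point energy, the energy that a molecule's vibrations keep even at absolute zero. A correction of +0.7 kcal/mol leads from 6.5 kcal/mol in electronic energy to 7.2 kcal/mol with zero-point energy. 337 reactions counted for the class: a median correction of +0.5 kcal/mol, four in five between +0.3 kcal/mol and +0.8 kcal/mol. Adding 0.5 kcal/mol to the electronic barrier of each of these reactions gave the one with zero-point energy to within 0.3 kcal/mol in at least four cases in five: the margin to keep. Here: 7.0 kcal/mol by the sum, 7.2 kcal/mol by the calculation: 0.2 kcal/mol apart, inside the margin.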